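Two bonds have to be made or broken outright in `C[C@@H:8]([O:2][CH:4]=[CH2:5])[C:3]#[C:6]c1ccccc1>>C[CH:8]=[C:3]=[C:6](c1ccccc1)[CH2:5][CH:4]=[O:2]`: C5-C6 has to be made and O2-C8 has to be broken. Four further bonds change only in order, between atoms that stay joined. In the reactant, C8 carries a methyl group, a hydrogen, the oxygen O2 and the alkyne carbon C3. O2 links C8 to C4, and C4 is double-bonded to the terminal methylene carbon C5. The alkyne runs from C3 to C6, and C6 carries the phenyl group. Reading along the connected atoms gives the open chain C5, C4, O2, C8, C3, C6, with C5 and C6 at its two ends and O2-C8 in its middle. The two ends are the atoms that C5-C6 joins. In the product, O2 has left C8 and stands on C4 alone: C4-O2 rises to a double bond, so C4 is an aldehyde carbon with its hydrogen. C5-C4 drops to a single bond, and C5, still a methylene carbon, links C4 to C6. At the other side of the chain, C3-C6 drops from a triple to a double bond and C8-C3 rises to a double bond. C3 thus stands between two double bonds, and the product is an allene, with a methyl group and a hydrogen on C8 and the phenyl group and C5 on C6. No hydrogen moves: C8 and C4 hold one each and C5 holds two on both sides of the arrow. The unit of C5, C4 and O2 thus leaves C8 and reappears on C6, at the other end of the alkyne. At the saddle point the reacting atoms form a ring of six atoms, in which C5-C6 forms and O2-C8 breaks.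

Each number in a solvent rests on single points at the gas-phase geometries, in electronic energy at B3LYP-D3(BJ)/def2-SVP, and is set against the gas phase; the barrier is counted from the minimum at the reactant end of the path; up to 0.5 kcal/mol counts as about the same. For this step the calculation gives a barrier of 26.1 kcal/mol in the gas phase. In acetonitrile the conductor-like model raises the barrier by 0.2 kcal/mol and SMD raises it by 0.5 kcal/mol: both count as about the same as in the gas phase. In toluene the conductor-like model raises the barrier by 0.1 kcal/mol and SMD raises it by 0.2 kcal/mol: both count as about the same as in the gas phase. Acetonitrile and toluene leave the barrier about where the other does, 0.1 kcal/mol apart, both in the conductor-like model. The charges are IAO charges. The labelled atoms are, as drawn, the chain atoms C8, O2, C4, C5, C6 and C3, at which C5-C6 forms, O2-C8 breaks, C4-O2 and C8-C3 rise to double bonds, C5-C4 drops to a single bond and C3-C6 drops from a triple to a double bond. The labelled atoms bear about as much charge, whatever its sign, at the transition state as at the reactant end of the path. Of every 100 steps computed alike whose labelled atoms bear about as much charge, signs aside, at the transition state, acetonitrile in the conductor-like model lowers the barrier in 54, leaves it about the same in 33 and raises it in 13: this step is one of the 33 with about the same barrier; in SMD acetonitrile leaves this step's barrier about the same.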